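We look at the drawing `COC[N:1]=[N+:6]=[N-:5].CC(=O)N[C:4](C)=[CH2:2]>>COC[N:1]1[N:6]=[N:5][C@@:4](C)(NC(C)=O)[CH2:2]1` and ask what sits on each reacting atom. On the alkene `[CH2:2]=[C:4](C)NC(C)=O`, C2 is a bare methylene end, while C4 carries a methyl group and the nitrogen of an acetamido group. On the azide `COC[N:1]=[N+:6]=[N-:5]`, N5 is the terminal nitrogen with the formal negative charge, N6 is the central nitrogen with the formal positive charge, and N1 carries the group that we are going to vary. Here that group is methoxymethyl, with a saturated carbon joined to N1 and the oxygen of a methoxy group on that carbon.

Now we connect the atoms. Two bonds form, N1-C2 and N5-C4. In the drawn product `COC[N:1]1[CH2:2][C@:4](C)(NC(C)=O)[N:5]=[N:6]1`, C2-C4 drops to a single bond, and N1-N6 drops to a single bond too. At the transition state the reacting atoms N1, N6, N5, C4 and C2 form a ring of five atoms. All of this is common to the whole series, and the alkene is the same molecule in every member.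

What differs is the group on N1. We have the methoxymethyl member, already on the board, and then four members with a phenyl ring joined to N1. The 3-fluorophenyl member `[N-:5]=[N+:6]=[N:1]c1cccc(F)c1` has its fluorine meta to the ring carbon bonded to N1. The pentafluorophenyl member `[N-:5]=[N+:6]=[N:1]c1c(F)c(F)c(F)c(F)c1F` has fluorine on all five remaining ring carbons, two of them right next to the carbon bonded to N1. The 4-fluorophenyl member `[N-:5]=[N+:6]=[N:1]c1ccc(F)cc1` and the 4-chlorophenyl member `[N-:5]=[N+:6]=[N:1]c1ccc(Cl)cc1` each have one halogen para to that carbon. That gives us a saturated group on N1 in one member and a phenyl ring in four, and among those four, a single halogen in three and five fluorines in one. The varied group touches the five reacting atoms at N1 alone.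

What would one expect from these drawings by themselves? The forecaster reasoned that the acetamido nitrogen would push electron density onto C2. It reasoned that the filled orbital of the alkene would then feed the empty orbital of the azide. Any group pulling electrons from the azide should lower that empty orbital, and the forecaster argued that the barrier would come down with it. The pentafluorophenyl group was expected to be the strongest acceptor, and its barrier should be the lowest of the five. The forecaster reasoned that a meta fluorine would pull by induction alone and that a para fluorine would give part of its pull back through its lone pairs. The 3-fluorophenyl member should therefore come next. The 4-chlorophenyl member should stand between the two fluorophenyl members, since para chlorine was thought to pull less and to give back less still. The methoxymethyl group should be only a mild acceptor through its oxygen, and the forecaster expected that its barrier would be the highest.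

Now we need heights on the board. Unless the sentence names something else, read every energy as electronic energy at ωB97M-V/def2-TZVP on geometries from B3LYP-D3(BJ)/def2-SVP in the gas phase and every barrier as measured from the complex of the two partners.

The blind forecast that the barriers would rise in the order the pentafluorophenyl member, the 3-fluorophenyl member, the 4-chlorophenyl member, the 4-fluorophenyl member and the methoxymethyl member stays open: the calculation does not settle it: in rising order of the barrier in electronic energy above the complex of the two partners at ωB97M-V/def2-TZVP//B3LYP-D3(BJ)/def2-SVP in the gas phase: the pentafluorophenyl member, 26.8 kcal/mol, and the 4-chlorophenyl member, 27.1 kcal/mol, and the 4-fluorophenyl member, 27.1 kcal/mol, and the methoxymethyl member, 27.2 kcal/mol, and the 3-fluorophenyl member, 27.3 kcal/mol, about the same. The five members span a range of 0.5 kcal/mol between the lowest and the highest value of the barrier in electronic energy above the complex of the two partners at ωB97M-V/def2-TZVP//B3LYP-D3(BJ)/def2-SVP in the gas phase in the series.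

Which other quantity can we put beside the barriers? We take the reaction energy next.

In rising order of the reaction energy in electronic energy between the minima at the two ends of the path at ωB97M-V/def2-TZVP//B3LYP-D3(BJ)/def2-SVP in the gas phase: the 3-fluorophenyl member, -25.2 kcal/mol, and the 4-chlorophenyl member, -25.0 kcal/mol, and the methoxymethyl member, -24.8 kcal/mol, and the 4-fluorophenyl member, -24.5 kcal/mol, about the same; the pentafluorophenyl member, -22.7 kcal/mol.

Then we turn to the saddle point and the two new bonds. By bond order is meant the Wiberg bond order in the IAO basis, at B3LYP-D3(BJ)/def2-SVP. The transition state is early in all five members.

We begin with the saturated group. N1-C2 has covered 37% of the way to its product bond order at the transition state of the methoxymethyl member, and N5-C4 has covered 34% of the way to its product bond order. At the transition state of the methoxymethyl member, N1-C2 and N5-C4 are about equally far along. Going by distance, N5-C4 at the transition state of the methoxymethyl member, 2.19 Å, is longer than N1-C2, 2.10 Å.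

Now we draw the ring with five fluorines. N1-C2 has covered 38% of the way to its product bond order at the transition state of the pentafluorophenyl member, and N5-C4 has covered 35% of the way to its product bond order. At the transition state of the pentafluorophenyl member, N1-C2 and N5-C4 are about equally far along. Going by distance again, N5-C4 at the transition state of the pentafluorophenyl member, 2.17 Å, is longer than N1-C2, 2.09 Å.

That leaves the three rings with one halogen, where we stay with the distances. With fluorine in the meta position, N5-C4 at the transition state of the 3-fluorophenyl member, 2.18 Å, is longer than N1-C2, 2.11 Å. Moving that fluorine to the para position, we find that N5-C4 at the transition state of the 4-fluorophenyl member, 2.17 Å, is longer than N1-C2, 2.11 Å. With chlorine in the para position, N5-C4 at the transition state of the 4-chlorophenyl member, 2.17 Å, is longer than N1-C2, 2.11 Å.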